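`FC(F)(F)OC[C@@:7]1([Cl:1])[N:9]=[N:2]1>>FC(F)(F)OC[C:7][Cl:1].[N:9]#[N:2]`

`FC(F)(F)C[C@@:7]1([Cl:1])[N:9]=[N:2]1>>FC(F)(F)C[C:7][Cl:1].[N:9]#[N:2]`

The two reactions drawn here belong to one class: read from left to right, each is a loss of dinitrogen from a diazirine to a carbene. The core is the same in both reactions: each reactant holds a three-membered ring of one carbon and two nitrogen atoms, with a double bond between the two nitrogens. The ring carbon is C7, and the ring nitrogens are N9 and N2. Outside the ring, C7 carries the chlorine atom Cl1 and a methylene carbon. In the trifluoromethoxy member and in the trifluoromethyl member alike, C7-N9 and C7-N2 break, and the drawing shows no new bond between separate atoms. N9-N2 rises to a triple bond. Cl1 and the methylene carbon stay on C7. The one group that is changed hangs on that methylene carbon. In the trifluoromethoxy member it is the trifluoromethoxy group, bonded through its oxygen atom; in the trifluoromethyl member it is the trifluoromethyl group, bonded through its carbon atom. Either way, the changed group sits on the atom next to C7. The methylene carbon keeps all its bonds, as does every atom of the changed group. The products of each reaction are a carbene, with C7 as its carbene carbon, and a molecule of dinitrogen made up of N9 and N2.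

The level B3LYP-D3(BJ)/def2-SVP and the gas phase apply to every barrier here; both kinds of energy rest on the geometries computed at B3LYP-D3(BJ)/def2-SVP, and the harmonic frequencies are computed there too; the two barriers have the same kind of zero: the reactant at its lowest located minimum; no lower barrier is named where the two lie within 1.0 kcal/mol; the free energies are for 298.15 K, each molecule taken as an ideal gas at 1 atm. The trifluoromethoxy member comes to a barrier of 31.8 kcal/mol in electronic energy, the trifluoromethyl member to one of 34.8 kcal/mol: the trifluoromethoxy member has the lower barrier, by 3.0 kcal/mol. The trifluoromethoxy member's barrier stands at 30.1 kcal/mol and the trifluoromethyl member's at 32.6 kcal/mol in free energy; the gap is 2.5 kcal/mol, and the lower barrier is the trifluoromethoxy member's. From electronic energy to free energy the trifluoromethoxy member's barrier moves by -1.7 kcal/mol and the trifluoromethyl member's by -2.2 kcal/mol; the gap, the trifluoromethyl member's barrier less the trifluoromethoxy member's, goes from +3.0 kcal/mol to +2.5 kcal/mol: a move of 0.5 kcal/mol. For the 102 pairs counted in this class, which 78 reactions make up, by size, the median move is 2.3 kcal/mol for a barrier and 0.5 kcal/mol for a gap, and eight gaps of ten move by 1.2 kcal/mol or less; counted over the 60 pairs whose gap is called in electronic energy: the same order in free energy in 50, the other order in none, too close to call in 10; this pair is among those counted. For a further pair of this class, the gap in electronic energy stands for the gap in free energy, give or take 1.2 kcal/mol in eight cases of ten; the barriers themselves move at least twice as far: 2.3 kcal/mol in the median against 0.5 kcal/mol; how true the harmonic treatment is lies outside these numbers. Here the gap moves by 0.5 kcal/mol, which is within the allowance of 1.2 kcal/mol; and the order stands: the lower barrier is the trifluoromethoxy member's in electronic energy and in free energy.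

How often such an estimate holds was counted on some computed cases of the class; for further cases it may hold less often.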